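The question is what barrier the calculation gives for the step `[CH3:9][OH:7].CC(C)C/[CH:4]=[N:5]/C>>[CH2:9]=[O:7].CC(C)C[CH2:4][NH:5]C`, and what is to be allowed for on a next step of its class. In methanol, `[CH3:9][OH:7]`, C9 bears H9 and two further hydrogens, and O7 bears H7. The imine `C/[N:5]=[CH:4]/CC(C)C` has one hydrogen and an isobutyl group on C4 and a methyl group on N5. As drawn, from left to right, this step is an uncatalysed transfer of two hydrogens from an alcohol to an imine. On the alcohol side, H9-C9 breaks and O7-H7 breaks, and C9-O7 rises to a double bond, which gives formaldehyde, `[CH2:9]=[O:7]`. On the imine side, H9-C4 forms and H7-N5 forms, and C4-N5 drops to a single bond. In the amine `C[NH:5][CH2:4]CC(C)C`, C4 is now a methylene carbon and N5 an amine nitrogen bearing H7. Both barriers are electronic energies in the gas phase, counted from the separated molecules, on geometries from B3LYP-D3(BJ)/def2-SVP. This step's barrier is 19.4 kcal/mol at B3LYP-D3(BJ)/def2-SVP and 30.3 kcal/mol at ωB97M-V/def2-TZVP: it moves by +10.9 kcal/mol. Its class, 92 steps computed alike, has a median of +10.8 kcal/mol for that change, with eight of ten from +10.2 kcal/mol to +11.9 kcal/mol: this step lies inside that span. The barrier at B3LYP-D3(BJ)/def2-SVP with the class's median added came within 1.1 kcal/mol of the barrier at ωB97M-V/def2-TZVP in eight of ten or more of these steps: allow for as much on a next step of the class. If nothing is added, this step's barrier at B3LYP-D3(BJ)/def2-SVP is 10.9 kcal/mol off the one at ωB97M-V/def2-TZVP; once the median is added the distance is 0.1 kcal/mol (the sum: 30.2 kcal/mol): within the allowance. This step is itself among the 92 steps counted.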